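One bond has to be made in `CO/[C:7](=[N:5]\C)[N-:2][N+:3]#[C:1]c1ccc(C)cc1>>CO[c:7]1[n:5](C)[c:1](-c2ccc(C)cc2)[n:3][n:2]1`: C1-N5 forms, and the drawing shows none breaking. As drawn, from left to right, this step is a ring closure of an N-imidoyl nitrile imine to a 4H-1,2,4-triazole.

As a chemist at the hood, I read the reactant along its chain. C7 carries the methoxy group, a double bond to N5 and a single bond to N2. N5 carries a methyl group. N2 holds the formal negative charge and N3 the formal positive one. N3 is triply bonded to C1, and C1 bears the tolyl ring.

The product is drawn with a five-membered ring and with no formal charges. Its ring atoms, in order, are C1, N3, N2, C7 and N5. The methyl group stays on N5, the tolyl ring on C1 and the methoxy group on C7, while N2 and N3 carry no substituent. With the ring written in localised bonds, N2-C7 rises to a double bond, C7-N5 drops to a single bond, and C1-N3 drops to a double bond.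

The drawings leave three things to ask of the calculation: the height of the climb, the place of its top, and how far the bond change has come there.

A word on the numbers to come: unless the sentence names something else, read every energy as electronic energy at B3LYP-D3(BJ)/def2-SVP in the gas phase and every barrier as measured from the minimum at the reactant end of the path. The bond orders are of Wiberg's kind, in the IAO basis. The path runs in one stage.

How high is the climb? The calculation finds a barrier of 5.7 kcal/mol at B3LYP-D3(BJ)/def2-SVP in the gas phase, in electronic energy, above the minimum at the reactant end of the path. A second calculation gives a barrier of 4.8 kcal/mol at ωB97M-V/def2-TZVP//B3LYP-D3(BJ)/def2-SVP in the gas phase, in electronic energy, above the minimum at the reactant end of the path.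

Where does the transition state lie? The transition state lies at 17% of the stretch of the path in which the bonds change.

How far has the bond change come at the transition state? Judged by how far the bond change has come at the transition state, 12% (under 40% early, over 60% late), the transition state is early; the per cent of the stretch says where it lies on the way, which is another measure.

The atoms to watch are C1 and N5: the point at 17% of the stretch of the path in which the bonds change has an electronic energy at B3LYP-D3(BJ)/def2-SVP in the gas phase of 5.7 kcal/mol above the minimum at the reactant end of the path, with 2.46 Å for C1-N5 (bond order 0.18).

By which point has C1-N5 made half of its change? C1-N5 has made half of its change by 55% of the stretch of the path in which the bonds change.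

Stay with the same pair of atoms, C1 and N5: the point at 76% of the stretch of the path in which the bonds change has an electronic energy at B3LYP-D3(BJ)/def2-SVP in the gas phase of 17.3 kcal/mol below the minimum at the reactant end of the path, with 1.72 Å for C1-N5 (bond order 0.88).

The path goes on beyond the point at 76% of that stretch: the energy there is still 33.0 kcal/mol above the minimum at the product end of the path. The step as a whole comes with a -50.3 kcal/mol reaction energy at B3LYP-D3(BJ)/def2-SVP in the gas phase, in electronic energy, between the minima at the two ends of the path. B3LYP-D3(BJ)/def2-SVP puts this step's reaction energy too high: on the same geometries ωB97M-V/def2-TZVP gives -57.9 kcal/mol.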